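`CC(=O)[N-:8]/[N+:7](C)=[N:3]/C(F)(F)F.C[CH:9]=[CH2:5]`

Start with the ring. Five atoms make the ring in which the bonds change, N8, N7 and N3 from the nitrogen chain and C9 and C5 from the alkene, and going round it they run N8, N7, N3, C5, C9. The step as drawn is `CC(=O)[N-:8]/[N+:7](C)=[N:3]/C(F)(F)F.C[CH:9]=[CH2:5]>>CC(=O)[N:8]1[N:7](C)[N:3](C(F)(F)F)[CH2:5][C@@H:9]1C`.

On the left, the three nitrogens form an open chain. N8 carries the acetyl group and the formal negative charge. N7, the middle atom, carries a methyl group and the formal positive charge, and it is drawn double-bonded to N3. N3 carries the trifluoromethyl group. In the alkene, C9 bears the methyl group and C5 is the methylene end, and the two are joined by the double bond. On the right stands a saturated five-membered ring with three adjacent nitrogens and two carbons, and neither formal charge remains.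

The step drawn here, read from left to right, is a 1,3-dipolar cycloaddition of an azimine to an alkene.

Reading across the arrow, two bonds form, N3-C5 and N8-C9. C5 meets N3 and C9 meets N8, so the new ring closes through both ends of the nitrogen chain. N3-N7 drops to a single bond, and C5-C9 drops to a single bond. N7 takes no new bond itself. In the drawn ring it is bonded to N3, N8 and its methyl group.

Conventions for these notes: energies are given in electronic energy at B3LYP-D3(BJ)/def2-SVP in the gas phase, unless something else is named, and a barrier is counted from the complex of the two partners. For the bonds, charges are IAO charges and bond orders are Wiberg bond orders in the IAO basis.

The atoms to watch are C5 against N3 and C9 against N8. At 1% of the stretch of the path in which the bonds change the electronic energy at B3LYP-D3(BJ)/def2-SVP in the gas phase is 3.1 kcal/mol above the complex of the two partners, with N3-C5 at 2.67 Å (bond order 0.06), N8-C9 at 2.74 Å (0.05).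

Where does the transition state lie? The transition state lies at 52% of the stretch of the path in which the bonds change.

How high does it stand? The calculation gives a barrier of 11.3 kcal/mol in electronic energy above the complex of the two partners at B3LYP-D3(BJ)/def2-SVP in the gas phase. Beside it stands a barrier of 16.0 kcal/mol in electronic energy above the complex of the two partners at ωB97M-V/def2-TZVP//B3LYP-D3(BJ)/def2-SVP in the gas phase. The shape of this transition state is endo, with the methyl group on the alkene as the reference group.

How far have the bond changes come at the transition state? Judged by how far the bond changes have come at the transition state, 37% on average (under 40% early, over 60% late), the transition state is early; the per cent of the stretch says where it lies on the way, which is another measure. As for the path as a whole, the path runs in one stage.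

Beyond the saddle point, N3-C5 and N8-C9 are again the bonds to read. At 97% of the stretch of the path in which the bonds change the electronic energy at B3LYP-D3(BJ)/def2-SVP in the gas phase is 22.3 kcal/mol below the complex of the two partners, with N3-C5 at 1.55 Å (bond order 0.93), N8-C9 at 1.63 Å (0.88).

The point at 97% of that stretch is not the path's end: its energy stands 13.9 kcal/mol above the minimum at the product end of the path. For the step as a whole the calculation has a reaction energy in electronic energy between the minima at the two ends of the path at B3LYP-D3(BJ)/def2-SVP in the gas phase that comes to -36.2 kcal/mol.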